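`C[C:6]1=[CH:8][C:3](=O)[C@@:4]1(C)c1cccnc1`

The bond that has to be broken is C3-C4; no new pair of atoms is joined, and the other three changes are changes of order, in which C3-C8 rises to a double bond, C6-C4 rises to a double bond and C8-C6 drops to a single bond. With its reacting atoms labelled, the reaction is `C[C:6]1=[CH:8][C:3](=O)[C@@:4]1(C)c1cccnc1>>C/[C:6]([CH:8]=[C:3]=O)=[C:4](/C)c1cccnc1`.

The starting material, `CC1=CC(=O)[C@@]1(C)c1cccnc1`, is a four-membered carbocycle with one ketone carbonyl and one ring double bond. Its labelled form, `C[C:6]1=[CH:8][C:3](=O)[C@@:4]1(C)c1cccnc1`, places the ring atoms in the order C3, C4, C6, C8. C3 is the carbonyl carbon. C4 is a quaternary stereocentre: besides its ring neighbours C3 and C6, it carries a methyl group and a pyridine ring, attached through a carbon that is separated from the ring nitrogen by one further carbon. C6 carries a second methyl group. C8 carries the one hydrogen on the four-membered ring and stands between C6 and C3.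

The product, `C/C(C=C=O)=C(/C)c1cccnc1`, is an open chain bearing the pyridine ring, labelled `C/[C:6]([CH:8]=[C:3]=O)=[C:4](/C)c1cccnc1`. C3 ends the chain and carries the oxygen in a cumulated unit with C8. C8 keeps its hydrogen and links that unit to C6. C4 is no longer a stereocentre. The stereogenic unit of the product as drawn is the double bond between C6 and C4, with its two methyl groups on opposite sides. The pyridine ring on C4 stands on the same side as the methyl group of C6, across from the chain that runs through C8. Each substituent stays on the carbon that bore it in the starting material.

For this reaction's class there is a card, counted over 59 reactions that we computed ourselves; as drawn, each is an electrocyclic ring opening of a cyclobutenone to a vinylketene, and each has a path that joins its two ends; all of them are computed here along the path that forms the new stereogenic double bond in the (E) form, and have an aryl or hetaryl group as their varied group. Energies are electronic energies at ωB97M-V/def2-TZVP//B3LYP-D3(BJ)/def2-SVP in the gas phase; a barrier counts from the minimum at the reactant end of the path. The card's median barrier is 29.2 kcal/mol, and eight of ten of its barriers lie between 24.1 kcal/mol and 37.2 kcal/mol. As an estimate for a member left out, the median of the others has a mean absolute error of 4.5 kcal/mol; for 20% of the members it lies within two kcal/mol. Left out in its turn, this reaction is given 29.1 kcal/mol. The barrier from the calculation itself is 29.3 kcal/mol. This barrier lies inside the span in which eight of ten of the card's barriers lie. The estimate came out 0.2 kcal/mol too low, a miss smaller than the card's mean error of 4.5 kcal/mol. At the saddle point, C3-C4 measures 2.11 Å to 2.17 Å in eight of ten of the card's reactions, 2.13 Å by the card's estimate and 2.16 Å in the calculation. By how far its bonds have changed, this is a late transition state.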